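`C/[N:4]=[C:7](\c1ccc(-c2c(F)c(F)c(F)c(F)c2F)cc1)[N:5]=[N+:2]=[N-:9]`

One bond has to be made and none has to be broken: N4-N9 forms, and this new bond closes a ring. Along the ring, the double bonds change places as drawn: C7-N5 rises to a double bond, and N4-C7 and N5-N2 each drop to a single bond. The whole change, with labels on the reacting atoms, is `C/[N:4]=[C:7](\c1ccc(-c2c(F)c(F)c(F)c(F)c2F)cc1)[N:5]=[N+:2]=[N-:9]>>C[n:4]1[c:7](-c2ccc(-c3c(F)c(F)c(F)c(F)c3F)cc2)[n:5][n:2][n:9]1`.

The starting molecule is `C/[N:4]=[C:7](/[N:5]=[N+:2]=[N-:9])c1ccc(-c2c(F)c(F)c(F)c(F)c2F)cc1`, an open-chain compound. Its centre is C7, a carbon with three neighbours: N4, N5 and the carbon of a benzene ring. N4 is an imine nitrogen and carries a methyl group. N5 is the inner nitrogen of an azide group, a chain of three nitrogen atoms in the sequence N5, N2, N9. In this chain, as drawn, N5 is doubly bonded to N2, and N2 is doubly bonded to N9. N2 has a formal positive charge and N9 a formal negative charge. No substituent sits on any of these three atoms. The benzene ring on C7 carries a pentafluorophenyl ring in the para position, and the drawn bonds of both rings stay as they are.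

The product is `C[n:4]1[n:9][n:2][n:5][c:7]1-c1ccc(-c2c(F)c(F)c(F)c(F)c2F)cc1`, an isomer of the starting molecule: no atom enters or leaves. Its central ring is a tetrazole, a ring of five members, four of them nitrogen and one carbon, and it is drawn with no formal charges. Going round this ring, the atoms stand in the sequence N4, N9, N2, N5, C7. The methyl group stays on N4, which is now a ring nitrogen with N9 and C7 as its ring neighbours. The benzene ring, with its pentafluorophenyl ring still in the para position, stays on C7, which lies between N4 and N5.

A card of this reaction's class is counted over 32 reactions that we have computed ourselves, each with a path that joins its two ends; each is, as drawn, an azide-tetrazole ring closure; all of them start from an N-methylbenzimidoyl azide with a group in the para position. A barrier counts from the minimum at the reactant end of the path; all energies are electronic, at ωB97M-V/def2-TZVP//B3LYP-D3(BJ)/def2-SVP in the gas phase. From 13.7 kcal/mol to 13.9 kcal/mol run the middle eight tenths of the card's barriers; the median of all is 13.8 kcal/mol. How far such an estimate carries, the members show: left out in turn and given the median of the others, they are missed by 0.1 kcal/mol on the mean; for 100% of them the estimate lies within two kcal/mol. Left out in its turn, this reaction is given 13.8 kcal/mol. Computed for this reaction itself, the barrier is 13.9 kcal/mol. Among the card's barriers this one lies at the upper edge of the span that holds eight of ten. The estimate is 0.1 kcal/mol too low; this miss is about as large as the card's mean error, 0.1 kcal/mol. At the saddle point, for N4-N9 eight of ten of the card's reactions have 2.19 Å to 2.20 Å, the card estimates 2.20 Å, and the calculation gives 2.19 Å. Judged by how far the bond changes have come, the transition state is early.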